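The forecaster thought first of an alkyl shift: the tert-butyl carbon would have to cross from one carbon to another over the nitrogen between them. The structures themselves say the following. The reactant is `CC(C)(C)C(O)NC(N)=O`, with labels `C[C:6](C)(C)[CH:4]([OH:2])[NH:7][C:1](N)=[O:10]`. C6 is the quaternary carbon of the tert-butyl group and is bonded to C4. C4 carries the hydroxyl group made of O2 and H2. N7 links C4 to C1, and C1 carries O10 as a carbonyl oxygen plus an amino group. The product is `C[C:6](C)(C)[C:1](N)([OH:10])[NH:7][CH:4]=[O:2]`. To get there, C6-C4 breaks and C6-C1 forms. On the oxygen side, O2-H2 breaks and O10-H2 forms. As drawn, C4-O2 rises to a double bond and C1-O10 drops to a single bond. The reacting atoms form a ring of six atoms at the transition state.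

Now the reasoning from the structures alone. The forecaster reasoned that a saturated carbon should be a poor migrating group, and it thought that such a carbon could not bind two partners at once the way a hydrogen might. It pictured the tert-butyl carbon in an electron-deficient bridging position between its old and its new partner. The forecaster argued that the proton relay between the two oxygens would help, since it should keep charge from building up as one oxygen turns carbonyl-like and the other hydroxyl-like. Even so, the forecaster concluded that breaking a carbon-carbon single bond in a four-centre array would cost a very high barrier. On the look of the saddle point, the forecaster judged the overall change to be roughly thermoneutral in bond count, so it expected a central transition state. The proton should then be roughly shared between the two oxygens, and the forecaster guessed it would sit somewhat closer to the oxygen it starts on.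

On to the optimised structures, starting with the proton. The hydroxyl group begins with an O2-H2 distance of 0.98 Å at the reactant end of the path. At the saddle point the calculation finds an O2-H2 distance of 1.67 Å at the transition state. The forecast of 1.15 Å for O2-H2 was 0.52 Å too short. The new bond to the other oxygen shows an O10-H2 distance of 1.01 Å, set against an O10-H2 distance of 0.98 Å at the product end of the path. For this second length, the blind forecast of 1.25 Å for O10-H2 at the transition state was 0.24 Å too long.

The carbon skeleton comes next. The old bond to the tert-butyl carbon starts with a C6-C4 distance of 1.56 Å at the reactant end of the path and the saddle point has a C6-C4 distance of 2.31 Å at the transition state. The new one stands at a C6-C1 distance of 2.44 Å, and the path ends with a C6-C1 distance of 1.57 Å at the product end of the path.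

How far has each bond come? A note on definitions: the charges are IAO charges and the bond orders are of Wiberg's kind, in the IAO basis, at B3LYP-D3(BJ)/def2-SVP. For the proton pair, O2-H2 has covered 92% of the way to its product bond order at the transition state, and O10-H2 has covered 91% of the way to its product bond order. For the carbon pair, C6-C4 has covered 68% of the way to its product bond order, while C6-C1 has covered 29% of the way to its product bond order. As for the sequence, along the path C6-C1 lags behind C6-C4, and along the path O2-H2 and O10-H2 change together. Along the path the bonds change in one stage. The migrating carbon goes from a charge of 0.04 e on C6 at the reactant end of the path to a charge of -0.09 e on C6 at the transition state. Judged by this charge, the forecaster's picture of an electron-deficient tert-butyl carbon does not hold. Over all four bonds, on average the four forming and breaking bonds stand at 70% of their change in bond order. Regarding the place of the saddle point on the path: the blind forecast that the transition state would be central does not hold: the transition state is late.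

Energies remain. Convention for my notes: the level is ωB97M-V/def2-TZVP//B3LYP-D3(BJ)/def2-SVP in the gas phase and the energies are given in electronic energy, unless something else is named; a barrier is counted from the minimum at the reactant end of the path. The two minima are separated by a reaction energy of 8.2 kcal/mol in electronic energy between the minima at the two ends of the path at ωB97M-V/def2-TZVP//B3LYP-D3(BJ)/def2-SVP in the gas phase. At this level the step is more uphill than the roughly thermoneutral change that the forecaster expected from the bond count. The climb to the saddle point comes out as a barrier of 89.3 kcal/mol in electronic energy above the minimum at the reactant end of the path at ωB97M-V/def2-TZVP//B3LYP-D3(BJ)/def2-SVP in the gas phase. The blind forecast of 58.0 kcal/mol for the barrier in electronic energy above the minimum at the reactant end of the path at ωB97M-V/def2-TZVP//B3LYP-D3(BJ)/def2-SVP in the gas phase was 31.3 kcal/mol too low.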